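What happens when a chlorine-bearing ketene meets this oxygen-containing ring alkene, and how high is the barrier?

Start by reading the groups off the drawing: `O=[C:4]=[CH:2]Cl.C1CO[CH:1]=[CH:7]C1>>O=[C:4]1[C@@H:2](Cl)[C@@H:1]2OCCC[C@H:7]12`. On the ketene side, C2 carries one hydrogen and a chlorine, and its neighbour C4 carries the carbonyl oxygen. On the alkene side, C1 carries one hydrogen and the ring oxygen, and C7 carries one hydrogen and a methylene group of the ring.

As drawn, from left to right, this step is a [2+2] cycloaddition of a ketene with an alkene to a cyclobutanone.

Now take the two molecules in turn. In the ketene `O=[C:4]=[CH:2]Cl`, C4 stands between two double bonds, one to oxygen and one to C2. The alkene `[CH:7]1=[CH:1]OCCC1` is a six-membered ring of five carbons and one oxygen. C1-C7 is its one double bond, the oxygen is attached directly to C1, and three methylene groups complete the ring from that oxygen round to C7.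

The two molecules join at two places. C2-C1 forms, linking the chlorine-bearing carbon of the ketene to the oxygen-bearing carbon of the alkene. C4-C7 forms, linking the carbonyl carbon to the remaining alkene carbon. C2-C4 drops to a single bond, and C7-C1 drops to a single bond. The carbon-oxygen double bond at C4 is drawn in reactant and product alike, and no bond is drawn as broken.

What is new in `O=[C:4]1[C@@H:2](Cl)[C@@H:1]2OCCC[C@H:7]12` is a four-membered ring of C4, C2, C1 and C7, which shares the C1-C7 bond with the six-membered ring. C4 is now a ring carbonyl carbon, C2 bears its hydrogen and chlorine, C1 its hydrogen and the ring oxygen, and C7 its hydrogen and the methylene group. C2, C1 and C7 are each drawn with a defined configuration.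

In this class two molecules meet at the saddle point; level, geometries and harmonic frequencies: B3LYP-D3(BJ)/def2-SVP; ideal gases, 298.15 K, 1 atm each; barriers count from the separated molecules. Added here are the changes in zero-point energy and thermal enthalpy and the entropy term, which is minus the temperature times the change in entropy. This reaction's barrier: 8.1 kcal/mol in electronic energy, 22.0 kcal/mol in free energy; the correction is +13.9 kcal/mol. By itself the entropy term is +12.8 kcal/mol: two molecules that moved freely are one unit at the saddle point, and that motion is now vibration. Four in five of 86 counted reactions of the class show a correction from +12.9 kcal/mol to +14.9 kcal/mol, median +14.1 kcal/mol; here it lies inside that range. Among these reactions a correction of +14.1 kcal/mol brought the electronic barrier to the one in free energy, within a margin of 1.2 kcal/mol, in at least four cases in five. This reaction's own sum, 22.2 kcal/mol, misses the computed 22.0 kcal/mol by 0.2 kcal/mol: inside the margin.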